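How high does the barrier stand when an amide turns about its carbon-nitrogen bond? We put two drawings on the board and read them before we write any figure. First comes `S1(=O)(c2c(C(O)=C([C:2](=[O:5])[NH:6][c:1]3cccc(C)c3)[N:3]1C)scc2)=O`, compound P. Here N6 carries H6 and, through C1, a benzene ring with a methyl group, while C2 carries O5 and joins a six-membered ring. That ring holds N3, which bears a methyl group, along with a sulfonyl group, a carbon with a hydroxyl group, and a fused thiophene. Beside it we draw `[C:10]([NH:13][c:9]1c2c(ccc([N+](=O)[O-])c2)s[n:11]1)([c:8]1[cH:14]c(OC)ncc1)=[O:7]`, compound Q. Here N13 carries H13 and C9, and C9 belongs to a five-membered ring with N11 and a sulfur atom, fused to a benzene ring with a nitro group. On the other side, C10 carries O7 and joins C8 of a pyridine ring with a methoxy group.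

In each the step is a rotation about the carbon-nitrogen bond of an N-aryl amide. Both axes join a carbonyl carbon to a nitrogen bearing one hydrogen and one aromatic ring. The ends differ: C2 sits on a ring carbon bonded to N3, whereas C10 sits on an aromatic carbon, and C9 has a ring nitrogen beside it, whereas C1 has only ring carbons. Behind the energies and geometries stands the neural network potential OrbMol v2.

We start with compound P, and we watch H6 and N3 in particular. C1 and H6 of compound P trade places: C1 is on the side of O5 before the turn, H6 after the turn. C2-N6 of compound P reads 1.43 Å in the transition state, against 1.35 Å before the turn and 1.36 Å after the turn. H6···N3 of compound P goes from 2.2 Å before the turn to 3.3 Å in the transition state and to 3.9 Å after the turn. A turn about C1-N6 of compound P comes with the motion. Now the energies go up on the board. Gas-phase electronic energy is meant, counted from the starting minimum. We write down an 18.5 kcal/mol barrier for compound P. One starting conformer of each molecule was followed. Counted from the start, the final form of compound P is 3.0 kcal/mol higher. The potential was trained to match ωB97M-V with def2-TZVPD.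

We move along the board to compound Q, keeping an eye on the rings at C8 and C9. C9 and H13 of compound Q trade places: C9 is on the side of O7 before the turn, H13 after the turn. The dihedral angle O7-C10-N13-C9 of compound Q goes from about -5° before the turn to -60° at the saddle point and to about -150° after the turn. At the saddle point the dihedral angle O7-C10-N13-H13 of compound Q comes to 78°; it is about -160° before the turn and about 5° after the turn. At the transition state both groups on N13 of compound Q lean toward O7, one on each face of the carbonyl plane. C10-N13 of compound Q goes from 1.38 Å before the turn to 1.45 Å in the transition structure and to 1.39 Å after the turn. C10-C8 of compound Q is 1.50 Å before the turn, 1.49 Å at the saddle and 1.50 Å after the turn. The angle sum at N13 of compound Q moves from 355° through about 345° at the transition state to 355°. N13-C9 of compound Q turns as well on the way. At the transition state the tilt about N13-C9, counted from flat, of compound Q comes to about 30°; it is about 45° before the turn and about 20° after the turn. The tilt about C8-C10, counted from flat, of compound Q reads about 5° in the transition state, against about 20° before the turn and about 45° after the turn. We mark a saddle point 13.1 kcal/mol above the start for compound Q and a barrier of 9.7 kcal/mol for the way back of compound Q. The step of compound Q ends 3.4 kcal/mol above its start. A single way over the top was located per molecule, and others may exist.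

We set the two barriers side by side. From compound Q to compound P the barrier goes up by 5.4 kcal/mol. We look back at the rings on either end of each axis. These are different molecules, so a gap in barrier need not come from the axis alone.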